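`CC(=O)OC[C:5](/[CH:3]=[N:8]/C)=[N+:7]=[N-:9]`

Notes to self, diazo imine ring closure. C5 carries two things: the acetoxymethyl group, an acetate ester tied on through a methylene, and the diazo unit, with N7 bonded to C5 and N9 at the outer end. Next to it stands C3, which bears one hydrogen and is the carbon of an imine. The imine nitrogen N8 bears a methyl group. C3 and C5 are joined by a single bond in the reactant, and each also holds a double bond to a nitrogen: C5 to N7, C3 to N8. Formal charges as drawn: N7 positive, N9 negative, N8 none. The reaction: `CC(=O)OC[C:5](/[CH:3]=[N:8]/C)=[N+:7]=[N-:9]>>CC(=O)OC[c:5]1[cH:3][n:8](C)[n:9][n:7]1`.

Now walk along the chain in the reactant: N9, N7, C5, C3, N8. Its two ends are the atoms that meet. N8-N9 forms, and that is the one new bond of the step; no bond breaks as drawn. The ring in the product, a triazole, has five atoms: three nitrogens and two carbons. Writing that ring with alternating bonds, C3-C5 rises to a double bond, and N8-C3 and C5-N7 each drop to a single bond. In that same drawing N7-N9 is double, as it is in the reactant. The formal charges on N7 and N9 are gone in the product, and every atom there is neutral as drawn. The methyl group stays on N8, the hydrogen stays on C3, and the ester group stays on C5 through its methylene. That leaves one thing the drawings cannot give: the height of the barrier for bringing N9 onto N8.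

Energies are electronic, at B3LYP-D3(BJ)/def2-SVP; the barrier is counted from the minimum at the reactant end of the path; each number in a solvent rests on single points at the gas-phase geometries and is set against the gas phase; 0.5 kcal/mol or less counts as about the same. For this ring closure the calculation finds a barrier of 6.1 kcal/mol in the gas phase. Acetonitrile raises the barrier by 0.8 kcal/mol in the conductor-like model and raises it by 0.3 kcal/mol in SMD: the second counts as about the same as in the gas phase. Toluene raises the barrier by 0.5 kcal/mol in the conductor-like model and lowers it by 0.2 kcal/mol in SMD: both count as about the same as in the gas phase. Acetonitrile and toluene leave the barrier about where the other does, 0.3 kcal/mol apart, both in the conductor-like model. Charges are IAO charges. The labelled atoms are the two carbons C3 and C5 and the three nitrogens N7, N8 and N9 of the chain, and the bonds that change at them are N8-N9, C3-C5, N8-C3, C5-N7 and N7-N9; the last stays double in the drawing with alternating bonds, but changes by becoming part of the aromatic ring. Signs aside, the labelled atoms bear 0.22 e less charge at the transition state than at the reactant end of the path. Of every 100 steps computed alike whose labelled atoms bear over 0.10 e less charge, signs aside, at the transition state, acetonitrile in the conductor-like model lowers the barrier in 31, leaves it about the same in 35 and raises it in 34: this step is one of the 34 with the higher barrier; in SMD acetonitrile leaves this step's barrier about the same.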